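Bonds to make in `[Cl:8][C:4][Cl:6].CC(C)([N+](=O)[O-])[C:5]#[CH:2]>>CC(C)([N+](=O)[O-])[C:5]1=[CH:2][C@:4]1([Cl:8])[Cl:6]`: C4-C2 and C4-C5, with none drawn as breaking. The step drawn here, read from left to right, is an addition of a singlet carbene to an alkyne (a cyclopropene forms). Left side, two molecules. `[Cl:8][C:4][Cl:6]` is dichlorocarbene: C4 carries Cl8 and Cl6 and nothing else, a neutral carbon with two bonds. `[CH:2]#[C:5]C(C)(C)[N+](=O)[O-]` is a terminal alkyne, with C2 and C5 as the two carbons of the triple bond. C2 is the end of the chain and carries one hydrogen. C5 is joined to a carbon that bears two methyl groups and a nitro group. The nitro group has a formal plus on nitrogen and a formal minus on one oxygen; those charges cancel, so the molecule is neutral overall. Right side, one molecule: `CC(C)([C:5]1=[CH:2][C:4]1([Cl:8])[Cl:6])[N+](=O)[O-]`, a cyclopropene whose ring has three atoms, C2, C4 and C5. Both new bonds start at C4, so one atom of the carbene ends up bonded to both alkyne carbons. C2-C5 is a triple bond on the left and a double bond on the right. C4, with two bonds on the left, has four single bonds on the right. The energies are electronic, in the gas phase; both levels are run on one set of geometries, from B3LYP-D3(BJ)/def2-SVP; reaction energies are differences between the separate, relaxed molecules of the two sides. For this step the calculation gives a reaction energy of -74.5 kcal/mol at B3LYP-D3(BJ)/def2-SVP and of -68.8 kcal/mol at ωB97M-V/def2-TZVP: a shift of +5.7 kcal/mol. Among the 239 steps counted for this class, shifts run from +5.0 kcal/mol to +7.3 kcal/mol in eight cases of ten, with a median of +6.1 kcal/mol; this step is among those counted and lies inside that span. As to a further step of the class, the class's rule gives its reaction energy at ωB97M-V/def2-TZVP as the one at B3LYP-D3(BJ)/def2-SVP plus 6.1 kcal/mol; the margin is 1.2 kcal/mol (how far the span above reaches from its median); what the margin covers is the shift's spread among the counted steps, not the error of either level. Worked on this step, -74.5 kcal/mol plus 6.1 kcal/mol makes -68.4 kcal/mol; the value computed at ωB97M-V/def2-TZVP is -68.8 kcal/mol, a gap of 0.4 kcal/mol, inside the margin.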